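`[CH:5]#[N+:7][S-:9].C[C:8](C)=[N:3]C(F)(F)F`

Which bonds between C5, C8, S9 and N3 have to be made, and which broken, in `[CH:5]#[N+:7][S-:9].C[C:8](C)=[N:3]C(F)(F)F>>C[C:8]1(C)[CH:5]=[N:7][S:9][N:3]1C(F)(F)F`?

As drawn, from left to right, this step is a 1,3-dipolar cycloaddition of a nitrile sulfide to an imine. This way round is one of two ways in which these two partners could add; calculation alone does not settle which way such partners take in an experiment.

Two bonds form: C5-C8 and S9-N3. No pair of bonded atoms comes apart. Two bonds keep their atoms and change as drawn: C5-N7 is triple on the left and double on the right, and C8-N3 drops to a single bond.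

What is the first molecule? `[CH:5]#[N+:7][S-:9]` is a chain of C5, N7 and S9. C5 carries one hydrogen, N7 carries the formal positive charge, and S9, at the end of the chain, carries the formal negative charge.

What is the second? `C[C:8](C)=[N:3]C(F)(F)F` has its reacting atoms, C8 and N3, at the double bond. Two methyl groups sit on C8, and N3 carries a trifluoromethyl group.

What stands on the right? `C[C:8]1(C)[CH:5]=[N:7][S:9][N:3]1C(F)(F)F` is one neutral molecule, with a five-membered ring of two carbons, two nitrogens and one sulfur. In the ring, C8 is bonded to C5, C5 to N7, N7 to S9, S9 to N3, and N3 to C8. C8 has four single bonds, and N3 has three.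

All energies are electronic energies in the gas phase; only the level of the energy changes: the geometries are those of B3LYP-D3(BJ)/def2-SVP; each reaction energy is taken between the separate, relaxed molecules of the two sides. This step's reaction energy reads -26.5 kcal/mol at B3LYP-D3(BJ)/def2-SVP and -23.5 kcal/mol at B3LYP-D3(BJ)/def2-TZVP; the shift is +3.0 kcal/mol. Within the class, over 69 counted steps, the median shift is +5.1 kcal/mol, with eight of ten between +3.6 kcal/mol and +6.6 kcal/mol; this step is not among those counted; it lies under that span. On a further step of the class, the reaction energy at B3LYP-D3(BJ)/def2-TZVP is estimated as the one at B3LYP-D3(BJ)/def2-SVP plus 5.1 kcal/mol, usually to within 1.5 kcal/mol (how far the span above reaches from its median); it is the shift's spread that the margin measures: how near either level comes to the true value is another matter. Applied to this step, the rule turns -26.5 kcal/mol into -21.4 kcal/mol (plus 5.1 kcal/mol); the calculation at B3LYP-D3(BJ)/def2-TZVP has -23.5 kcal/mol, a gap of 2.1 kcal/mol, outside the margin.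

How often such an estimate holds was counted on some computed cases of the class; for further cases it may hold less often.

This step's reaction energy is better taken from ωB97M-V/def2-TZVP, which on the same geometries gives -34.3 kcal/mol.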